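How high is the barrier for this step, `[NH2+:9]([C@@]([O-:1])(OC)c1c2ccccc2sc1NC(=S)N(C)C1CCCCC1)CCC.c1c[nH:2][c:7](=[O:5])cc1>>c12c(c(c(s1)NC(=S)N(C)C1CCCCC1)[C@@]([OH:1])([NH:9]CCC)OC)cccc2.c1[c:7]([n:2]ccc1)[OH:5]`, and what does its transition state look like?

The forecaster reasoned that the separated charges on O1 and N9 should be poorly stabilized in the gas phase. It expected a high-lying reactant as a result. The forecaster argued that neutralizing those charges should release energy and make the climb easy. It reasoned too that little reorganization should be needed because the heavy atoms would be close together. It expected the alkoxide on O1 to be by far the strongest base present. The forecaster judged the N2-H2 bond of the pyridone to be fairly acidic, so H2 should be largely transferred to O1 at the transition state. That would leave a pyridonate-like ring paired with the ammonium. The transfer of H9 from N9 to O5 should then be the remaining motion, and it should define the saddle point. The forecaster pictured that saddle point as early and reactant-like for H9. With that picture, the N9-H9 bond should be stretched only moderately beyond its normal length, and the H9-O5 distance should stay long.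

Now let us read the drawing slowly ourselves. The change drawn is a proton relay through 2-pyridone that turns a zwitterionic tetrahedral adduct into the neutral one. The central carbon of the substrate bears O1, a methoxy group, N9 with its propyl group, and a fused sulfur-containing ring system. O1 carries the formal negative charge and N9 the formal positive charge. In the pyridone, N2 bears H2 and C7 bears O5. Which bonds must change? O1-H2 and H9-O5 form, while N9-H9 and N2-H2 break.

For a height we need the calculation. The origin of the geometries and energies is a neural network potential named OrbMol v2. For everything below, the scale is gas-phase electronic energy, from the reactant-side minimum; in that minimum the molecules form a single complex. How high is the climb? The computation returns a barrier of 5.8 kcal/mol. The blind guess of 3.0 kcal/mol for the barrier lay 2.8 kcal/mol too low. Just one starting conformer and arrangement of the partners was followed.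

Next, what happens to H2? On the N2 side the calculation yields N2-H2 at 1.04 Å at the start of the path, beside N2-H2 measuring 1.16 Å at the saddle point. On the O1 side come an O1-H2 distance of 1.36 Å at the transition state and an O1-H2 distance of 1.00 Å at the path's product end.

Distances alone are one way of looking at this, so let us add a second. The bond orders are Wiberg's, computed with GFN2-xTB. For H2 they give O1-H2 with a bond order of 0.30 at the saddle point and N2-H2 with a bond order of 0.59. Like the distances, they leave H2 mainly on N2, so the guess that it would be largely transferred to O1 did not hold. For H9 they give N9-H9 with a bond order of 0.35 and H9-O5 with a bond order of 0.52. In the pyridone, the bond between C7 and its oxygen appears as O5-C7 with a bond order of 1.30.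

And the distances around H9? On the N9 side the optimised structures have N9-H9 at 1.05 Å at the start of the path, beside an N9-H9 distance of 1.36 Å in the transition structure. The guess of 1.18 Å for N9-H9 proved 0.18 Å too short. Toward O5, the computed structures show H9-O5 measuring 1.00 Å at the path's product end and an H9-O5 distance of 1.14 Å at the saddle. The forecast of 1.38 Å for H9-O5 came out 0.24 Å too long. The potential approximates ωB97M-V/def2-TZVPD. A shift fitted to DFT on similar steps lowered the energy of the saddle point by three tenths of a kcal/mol. Zero-point energy is missing from the electronic energies, and a hydrogen moves in this step. Not drawn is a hydrogen bond at all three points, from a hydrogen on nitrogen of the substrate to O1.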